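The forecaster thought first of how ordinary the alkene looks in this reaction: `O=C(Cc1nc2ccccc2[nH]c1=O)NNC(=S)NC[CH:5]=[CH2:1].C1CCC([C:2]#[N+:3][O-:7])CC1>>O=C(Cc1nc2ccccc2[nH]c1=O)NNC(=S)NC[C@H:5]1[CH2:1][C:2](C2CCCCC2)=[N:3][O:7]1`.

As drawn, the step is a cycloaddition of a nitrile oxide to a terminal alkene.

Read off the drawing, C1 is the terminal methylene carbon of the alkene and C5 is its other carbon, which carries the methylene group on the thiourea nitrogen. C2 is the nitrile oxide carbon that bears the cyclohexyl ring, N3 is the nitrogen next to it and O7 is the oxygen. The new bonds are C1-C2 and C5-O7, and in the product C5, C1, C2, N3 and O7 make up one ring. In that ring C2 and N3 are joined by a double bond, and N3 and O7 by a single bond, while C1-C5 has dropped from a double to a single bond.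

The forecaster saw the drawings, the bonds that change, the method and the questions, but no number. The forecaster reasoned that the methylene group next to the alkene would neither activate it strongly nor conjugate with it. It expected the cyclohexyl ring to add only a small cost, because the linear nitrile oxide should project that ring away from the alkene. It judged the far end of the substrate to be a remote spectator in the bond changes. Even so, in the gas phase the nitrogen-hydrogen groups of the thiourea or the hydrazide might hold the negatively charged oxygen of the nitrile oxide in the reactants. It expected part of that hold to be lost as the nitrile oxide bends toward the alkene, and it reasoned that this loss should raise the barrier. The forecaster reasoned that the carbon-carbon bond at the open terminal carbon should be the shorter of the two at the saddle point, and it expected the oxygen bond to the substituted carbon to be the longer. It expected both new bonds to be long there.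

OrbMol v2 (a neural network potential) gave both geometries and energies. The potential was trained to match ωB97M-V/def2-TZVPD. A small network taught on similar steps at the potential's target DFT level corrected geometries and energies alike. Throughout, gas-phase electronic energy is meant, counted from the two partners' complex.

In the calculation the step faces a 17.4 kcal/mol barrier. The blind guess of 16.0 kcal/mol for the barrier ended up 1.4 kcal/mol too low. The whole step comes with a reaction energy of -44.3 kcal/mol, from the first minimum to the last. Only one starting conformer and arrangement of the partners was followed.

For the bonds, GFN2-xTB yielded the Wiberg bond orders and the charges. Take the bonds that the reactants bring along. The calculation gives a bond order of 1.69 for C1-C5 at the saddle, a bond order of 2.13 for C2-N3 and a bond order of 1.30 for N3-O7. Between the two partners, the substrate has given up electron density at the transition state, and the cyclohexyl nitrile oxide has taken up electron density at the transition state.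

Now the new bonds. In the product they come to a C1-C2 distance of 1.50 Å in the path's last minimum and a C5-O7 distance of 1.45 Å in the path's last minimum. The saddle point has a bond order of 0.27 for C1-C2 in the transition state alongside a C1-C2 distance of 2.14 Å in the transition structure. The forecast of 2.25 Å for C1-C2 lay 0.11 Å too long. On the oxygen side, the saddle point shows a bond order of 0.17 for C5-O7 alongside a C5-O7 distance of 2.35 Å at the saddle point. The guess of 2.40 Å for C5-O7 proved 0.05 Å too long. A hydrogen bond that is not drawn joins a hydrogen on nitrogen of the substrate to O7 at the start and at the saddle point.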